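`COc1ccc([S@@:8](=[O:3])[C@@H:2](C)[CH3:9])cc1`

Sulfur S8 carries three groups on the left of this step: a doubly bonded oxygen, O3; a benzene ring with a methoxy group para to sulfur; and an isopropyl group attached through C2. C2 bears one hydrogen and two methyl groups. One of those methyl carbons is C9, and H9 is one of its three hydrogens. S8 is drawn with a fixed configuration. The whole step as drawn is `COc1ccc([S@@:8](=[O:3])[C@@H:2](C)[CH3:9])cc1>>COc1ccc([S:8][OH:3])cc1.C[CH:2]=[CH2:9]`. The step drawn here, read from left to right, is a sulfoxide syn elimination.

One sulfoxide gives two molecules. The first is the aryl sulfenic acid `COc1ccc([S:8][OH:3])cc1`, in which S8 holds the ring and a singly bonded O3, and O3 carries the former H9. The second is propene, `[CH2:9]=[CH:2]C`, built from C2, C9 and the other methyl group. The new bond is H9-O3. H9-C9 breaks, and H9 passes from C9 to O3. C2-S8 breaks as well, which takes the whole three-carbon piece off sulfur. C9-C2 rises to a double bond, leaving C9 as a methylene end with two hydrogens. The sulfur-oxygen link, drawn double on the left, is drawn single on the right. With two neighbours, S8 has no configuration left to draw.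

By reaction energy is meant the difference between the separate, relaxed molecules of the two sides; one set of geometries, optimised at B3LYP-D3(BJ)/def2-SVP, serves both levels; all energies are electronic energies in the gas phase.

For this step the calculation gives a reaction energy of 14.8 kcal/mol at B3LYP-D3(BJ)/def2-SVP and of 21.1 kcal/mol at ωB97M-V/def2-TZVP: the reaction energy shifts by +6.3 kcal/mol.

For this class (87 counted steps), shifts run from +4.6 kcal/mol to +7.3 kcal/mol in eight cases of ten, with a median of +6.2 kcal/mol; this step, one of those counted, lies inside that span.

Given a further step of the class, add 6.2 kcal/mol to the value at B3LYP-D3(BJ)/def2-SVP, and the result estimates that step's reaction energy at ωB97M-V/def2-TZVP, with a margin of 1.6 kcal/mol, that span's farthest reach from its median; it is the shift's spread that the margin measures: how near either level comes to the true value is another matter.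

Applied to this step, the rule turns 14.8 kcal/mol into 21.0 kcal/mol (plus 6.2 kcal/mol); the calculation at ωB97M-V/def2-TZVP has 21.1 kcal/mol, 0.1 kcal/mol away, inside the margin.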